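Which bonds have to be made, and which broken, in `FC(F)[C:4]#[N+:3][S-:5].C1C[C:2](=[O:9])CCO1>>FC(F)[C:4]1=[N:3][S:5][C:2]2(CCOCC2)[O:9]1`? As drawn, from left to right, this step is a 1,3-dipolar cycloaddition of a nitrile sulfide to a carbonyl group. Read the labels and you find two new bonds: C4-O9 forms and S5-C2 forms. What is lost? Nothing breaks as drawn. O9-C2 drops to a single bond, and C4-N3 is drawn triple on the left and double on the right.

Now, what are the molecules on the left? In the nitrile sulfide, a difluoromethyl group sits on C4. N3 bears a formal plus charge, and S5, the end atom, bears a formal minus charge. The other molecule is a ketone, a six-membered ring with an ether oxygen opposite the carbonyl group. C2 is its carbonyl carbon and O9 its carbonyl oxygen.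

And on the right? You have one molecule, a spiro compound, in which a new five-membered ring shares one carbon with the six-membered ring. Where have the formal charges gone? N3 and S5 are neutral as drawn, and N3 now has a double bond to C4 and a single bond to S5. The shared carbon is C2, which carries O9 and S5 by single bonds. Besides C2, the new ring holds O9, C4, N3 and S5.

The class is one in which two molecules become one; energies, geometries and harmonic frequencies alike come from B3LYP-D3(BJ)/def2-SVP, gas phase; both reaction energies are taken between the separate, relaxed molecules of the two sides, the reactant side's energy being taken off the product side's; each species counts as an ideal gas at 1 atm, 298.15 K. A correction of +17.4 kcal/mol leads from this step's reaction energy of -38.7 kcal/mol in electronic energy to -21.3 kcal/mol in free energy. +15.1 kcal/mol is the entropy term by itself: two freely moving molecules have become one, which trades translation and rotation for vibration; the remaining +2.3 kcal/mol of the correction comes from zero-point energy and thermal enthalpy. Whatever the class, over 22,021 computed steps in which two molecules become one, the largest with 28 non-hydrogen atoms, around a median of +18.1 kcal/mol, four in five of the corrections lie from +16.1 kcal/mol to +19.7 kcal/mol; for a step whose class is not counted, that gives: electronic reaction energy plus 18.1 kcal/mol, margin 2.0 kcal/mol. That margin comes from the classes counted, most of them cycloadditions, and does not hold for every class: many steps that join two molecules add only about 15 kcal/mol. Among 63 counted steps of this class the median correction is +17.1 kcal/mol; +15.7 kcal/mol to +18.1 kcal/mol holds four in five; this step lies inside that range. For a further step of the class: add 17.1 kcal/mol to its electronic reaction energy to obtain the one in free energy; margin 1.4 kcal/mol, that range's farthest reach from its median; such a margin covers the correction alone and says nothing of how accurate either reaction energy is. Here the rule by the count of molecules yields -20.6 kcal/mol and the calculation -21.3 kcal/mol: a gap of 0.7 kcal/mol, inside that rule's margin of 2.0 kcal/mol. The class's rule, worked likewise: -38.7 kcal/mol plus 17.1 kcal/mol gives -21.6 kcal/mol, 0.3 kcal/mol from the computed -21.3 kcal/mol, inside the class's margin of 1.4 kcal/mol; of the two the class's rule lands nearer. On the same geometries the more reliable ωB97M-V/def2-TZVP gives this step an electronic reaction energy of -46.8 kcal/mol.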